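`C[c:2]1[c:8](O)[c:4](C)[nH][c:5]1O`

What stays the same in both reactions? Each starts from a five-membered ring made of one nitrogen and four carbons, with methyl groups on C2 and C4 and a hydroxy group on C5. In each, C5-C4 forms as a new bond across the ring. C5 and C4 are both bonded to the nitrogen, so a three-membered ring closes, and it shares that new bond with a four-membered ring made of C5, C2, C8 and C4.

The one change is the group on C8. The hydroxy member, written `C[c:2]1[c:8](O)[c:4](C)[nH][c:5]1O>>C[C:2]1=[C:8](O)[C:4]2(C)N[C:5]12O`, carries a second hydroxy group there. The hydrogen member, written `C[c:2]1[cH:8][c:4](C)[nH][c:5]1O>>C[C:2]1=[CH:8][C:4]2(C)N[C:5]12O`, carries only a hydrogen. C8 is not an end of the new bond. It is bonded to C4, which is one end, and to C2.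

What has to be known? How high is the climb in each member, where does the saddle point lie along the path, how far apart are C5 and C4 there, and where does each step end?

A climb means nothing until its terms are fixed. Throughout, energies are given in electronic energy at ωB97M-V/def2-TZVP//B3LYP-D3(BJ)/def2-SVP in the gas phase, unless something else is named, and a barrier is counted from the minimum at the reactant end of the path. On those terms the calculation gives a plain statement: from the hydrogen member to the hydroxy member the barrier in electronic energy above the minimum at the reactant end of the path at ωB97M-V/def2-TZVP//B3LYP-D3(BJ)/def2-SVP in the gas phase goes down by 14.4 kcal/mol, from 96.3 kcal/mol to 81.9 kcal/mol.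

Next comes the saddle point itself, where in each member C5 and C4 form a ring of three atoms with the nitrogen, while the reacting atoms C5, C2, C8 and C4 form the four-membered ring. Any word on how far a bond has come needs a definition, and by bond order is meant the Wiberg bond order in the IAO basis, at B3LYP-D3(BJ)/def2-SVP. As to where the saddle point lies, the calculation finds that the transition state is early in both members. The bond to ask about is C5-C4, the only one that is newly made. For it the calculation finds that the two members are about the same in the C5-C4 distance and the share of its change in bond order that C5-C4 has made, all at the transition state.

Then the far end of the path, the bicyclic products `CC1=C(O)C2(C)NC12O` and `CC1=CC2(C)NC12O`. According to the calculation, the reaction energy in electronic energy between the minima at the two ends of the path at ωB97M-V/def2-TZVP//B3LYP-D3(BJ)/def2-SVP in the gas phase for the hydrogen member, 69.0 kcal/mol, is higher than that for the hydroxy member, 62.3 kcal/mol.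

One check remains: what do the climbs look like at the level of the geometries themselves? There the calculation gives an 85.1 kcal/mol barrier in electronic energy above the minimum at the reactant end of the path at B3LYP-D3(BJ)/def2-SVP in the gas phase for the hydroxy member. The other one shows a 98.5 kcal/mol barrier in electronic energy above the minimum at the reactant end of the path at B3LYP-D3(BJ)/def2-SVP in the gas phase for the hydrogen member.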